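Let us start with what is drawn. The diene `[CH2:5]=[CH:2][C:7](=[CH2:1])F` carries a fluorine on C7, an inner carbon, and its two methylene ends are C1 and C5. The other molecule, `O=C/[CH:8]=[CH:6]/c1ccco1`, has an aldehyde group on C8 and a furyl ring on C6. Two bonds form, C5-C8 and C1-C6. The bond C2-C7 rises to a double bond, while C5-C2, C7-C1 and C8-C6 each drop to a single bond. What we get is the cyclohexene `O=C[C@@H]1CC=C(F)C[C@H]1c1ccco1`, with the fluorine on the ring's double bond. At the saddle point the reacting atoms form a ring of six atoms, in the exo arrangement.

What would one say from the structures alone? The forecaster reasoned that the fluorine should help the diene only slightly. It thought that the furyl group would stabilise the enal through extended conjugation, and that this would delay bonding at C6. The forecaster judged the barrier to be that of a mildly activated cycloaddition. For the reaction energy, the forecaster argued that trading two pi bonds for two sigma bonds should release energy, but that the loss of conjugation in the product would take some of it back.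

Now we need a convention: unless something else is named, an energy here is an electronic energy at ωB97M-V/def2-TZVP on geometries from B3LYP-D3(BJ)/def2-SVP in the gas phase, and a barrier is counted from the separated molecules. With that settled, we write on the board a 19.6 kcal/mol barrier in electronic energy above the separated molecules at ωB97M-V/def2-TZVP//B3LYP-D3(BJ)/def2-SVP in the gas phase. On the height of the climb, the blind forecast of 19.0 kcal/mol for the barrier in electronic energy above the separated molecules at ωB97M-V/def2-TZVP//B3LYP-D3(BJ)/def2-SVP in the gas phase lies 0.6 kcal/mol under the calculated value and counts as a hit. The blind forecast of -30.0 kcal/mol for the reaction energy in electronic energy between the separate, relaxed molecules of the two sides at ωB97M-V/def2-TZVP//B3LYP-D3(BJ)/def2-SVP in the gas phase lies 10.5 kcal/mol over the calculated value.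

Next we walk through the kinds of energy for this same saddle point. With vibrations at rest, going from electronic energy to electronic energy with zero-point energy at B3LYP-D3(BJ)/def2-SVP in the gas phase raises the barrier, counted from the separated molecules, by 1.5 kcal/mol. One step on, going from electronic energy to enthalpy at B3LYP-D3(BJ)/def2-SVP in the gas phase moves the barrier, counted from the separated molecules, by 0.8 kcal/mol, which counts as about the same. The free energy of activation is the difference in free energy between the saddle point and the starting molecules, with the thermal and entropic terms included. Here going from electronic energy to free energy (harmonic, 1 atm) at B3LYP-D3(BJ)/def2-SVP in the gas phase raises the barrier, counted from the separated molecules, by 14.9 kcal/mol. With the other treatment of the low modes, going from electronic energy to free energy (low modes after Grimme, 1 atm) at B3LYP-D3(BJ)/def2-SVP in the gas phase raises the barrier, counted from the separated molecules, by 15.6 kcal/mol.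

Then we change the method and keep the structures: on the geometries optimised at B3LYP-D3(BJ)/def2-SVP, the saddle point's and those of the minima on both sides, the barrier in electronic energy above the separated molecules in the gas phase comes to 13.7 kcal/mol at B3LYP-D3(BJ)/def2-SVP, 24.9 kcal/mol at B3LYP/6-31G(d), 19.4 kcal/mol at ωB97X-D/6-311+G(d,p), 21.3 kcal/mol at ωB97X-D/def2-TZVP and 19.6 kcal/mol at ωB97M-V/def2-TZVP.

We come back to the standard state, where the calculation yields a 32.6 kcal/mol barrier in free energy (harmonic, 1 M) above the separated molecules at ωB97M-V/def2-TZVP//B3LYP-D3(BJ)/def2-SVP in the gas phase.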